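A: The forecaster thought at once of a four-centre fragmentation. Here is the hydroxamic acid, `C=[CH:7][C:6](C)(C)[C:3](=O)[NH:5]O`. N5 carries the hydroxyl group and is joined to the carbonyl carbon C3. C3 is joined to C6, the quaternary carbon with two methyl groups, and C6 is joined to C7 of the vinyl group.

B: And what does it fall apart into?

A: Into `C[C:6](C)=[C:3]=O` and `C=[CH:7][NH:5]O`. N5-C7 forms, C6-C7 breaks, N5-C3 breaks. The vinyl group moves from carbon to nitrogen, and C6 and C3 stay joined in the other fragment.

B: How did the forecaster argue toward a barrier?

A: The forecaster reasoned that a cyclic array of N5, C3, C6 and C7 would get scant help from the orbitals. It reasoned that the nitrogen lone pair and the vinyl pi system might ease things somewhat. The approach of N5 to C7 was expected to be awkward for attack on a pi bond. Cutting an amide bond and a carbon-carbon sigma bond in the same step should be costly, in the forecaster's view.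

B: Did the substituents enter?

A: The forecaster thought that the two methyl groups on C6 would steady the emerging fragment and take something off the cost. It reasoned that the hydroxyl group on N5 would make the nitrogen a poorer nucleophile. On balance a high barrier was expected.

B: And the look of the saddle point?

A: The forecaster judged the two products to lie above the hydroxamic acid in energy. It concluded that the transition state should therefore be late. C6-C7 was expected to be considerably stretched, and N5-C7 was expected to be on its way to a bond.

B: Then to the calculation, geometry before energy. Where does the new bond stand?

A: The optimised saddle point has the reacting atoms in a ring of four, with N5-C7 measuring 1.55 Å at the transition state. On that distance, the forecast of 1.95 Å for N5-C7 came out 0.40 Å too long.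

B: Where does that bond end up?

A: In the separated product one finds N5-C7 measuring 1.39 Å at the product end of the path.

B: Now the carbon-carbon bond that has to go.

A: It starts with C6-C7 measuring 1.52 Å at the reactant end of the path. The saddle point shows C6-C7 measuring 2.01 Å at the transition state. The forecast of 2.15 Å for C6-C7 came out 0.14 Å too long, which counts as a hit.

B: And the amide bond?

A: The computed structures have N5-C3 measuring 1.38 Å at the reactant end of the path and then N5-C3 measuring 1.59 Å at the transition state.

B: Which of the three carries the motion over the top?

A: The saddle point has a single imaginary frequency of 522i cm-1, and C6-C7 makes up 82% of the stretching of the three forming and breaking bonds in the imaginary mode.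

B: How far has each bond come? Say what you count with.

A: For the bookkeeping, charges are IAO charges and bond orders are Wiberg bond orders in the IAO basis, at B3LYP-D3(BJ)/def2-SVP. By that count N5-C7 stands at 71% of its change in bond order at the transition state, and C6-C7 stands at 51% of its change in bond order. For the amide bond, N5-C3 stands at 39% of its change in bond order.

B: Does the path break into parts?

A: Along the path the bonds change in one stage, and along the path N5-C3 lags behind N5-C7.

B: And over all three bonds?

A: In the calculation the three forming and breaking bonds have made 54% of their change in bond order on average at the transition state. As to where that places the saddle point, the blind forecast that the transition state would be late does not hold: this is a central transition state.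

B: Now the energies. Give me the convention.

A: A word on it: what follows is electronic energy at ωB97M-V/def2-TZVP on geometries from B3LYP-D3(BJ)/def2-SVP in the gas phase wherever nothing else is named, with each barrier counted from the minimum at the reactant end of the path. The fragmentation comes with a reaction energy of 35.1 kcal/mol in electronic energy between the minima at the two ends of the path at ωB97M-V/def2-TZVP//B3LYP-D3(BJ)/def2-SVP in the gas phase.

B: And the height of the saddle point?

A: The climb comes out as a barrier of 82.5 kcal/mol in electronic energy above the minimum at the reactant end of the path at ωB97M-V/def2-TZVP//B3LYP-D3(BJ)/def2-SVP in the gas phase. Against that figure, the blind forecast of 58.0 kcal/mol for the barrier in electronic energy above the minimum at the reactant end of the path at ωB97M-V/def2-TZVP//B3LYP-D3(BJ)/def2-SVP in the gas phase came out 24.5 kcal/mol too low.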